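In `C=C(N)[C:4](O)([C:7]#N)[C-:1]=[NH2+:9]>>C=C(N)/[C:4](O)=[C:1](/[C:7]#N)[NH2:9]`, the bond to be made is C1-C7 and the bond to be broken is C4-C7. In this step a carbon-carbon bond forms, a carbon-carbon bond breaks, a carbon-carbon single bond becomes a double bond and a carbon-nitrogen double bond becomes a single bond; the steps of its class, steps that start from one molecule, taken from a public data set and computed anew, all share this pattern of bonds between the same elements. The sorting looks at the changing bonds and at which of them share an atom, at nothing beyond in the molecule; the members hold up to 10 non-hydrogen atoms. The reactant is a neutral molecule drawn with two formal charges: a negative charge on C1 and a positive charge on N9, which carries two hydrogens and is doubly bonded to C1. C1 is bonded only to C4 and N9 and bears no hydrogen. C4 is a saturated carbon with four substituents: C1, a hydroxyl group, the cyano group through its carbon C7, and a vinyl carbon that carries an amino group and a methylene end. The cyano group shifts from C4 to its neighbour C1. C4-C7 breaks, C1-C7 forms, C4-C1 rises to a double bond and C1-N9 drops to a single bond. At the saddle point C1, C4 and C7 form a three-membered ring, and N9 lies outside it. The product, `C=C(N)/[C:4](O)=[C:1](\[NH2:9])[C:7]#N`, carries no formal charges; C4 now bears the hydroxyl group and the substituted vinyl group, and C1 bears the cyano group and an amino group. Barriers from the minimum at the reactant end of the path, in electronic energy, in the gas phase, on geometries optimised at B3LYP-D3(BJ)/def2-SVP. This step's barrier reads 29.9 kcal/mol at M06-2X/def2-TZVP and 31.6 kcal/mol at ωB97M-V/def2-TZVP, a move by +1.7 kcal/mol. Its class, 137 steps computed alike, has a median of +2.1 kcal/mol for that change, with eight of ten from +1.2 kcal/mol to +2.8 kcal/mol: this step lies inside that span. For a next step computed alike expect the barrier at ωB97M-V/def2-TZVP within 0.9 kcal/mol of its barrier at M06-2X/def2-TZVP plus the class's median: in the class itself that held for eight of ten or more of the steps. Taken as it is, this step's barrier at M06-2X/def2-TZVP misses the one at ωB97M-V/def2-TZVP by 1.7 kcal/mol; with the median added the sum reads 32.0 kcal/mol and misses by 0.4 kcal/mol: within the allowance. This step is itself among the 137 steps counted.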